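`Cc1ccc[n:1]c1.C1C[CH:6]([Cl:8])C1`

I start with what is drawn. One molecule has a six-membered ring. N1 is the nitrogen of that ring, and it carries no substituent. A methyl group stands on a ring carbon that is not bonded to N1, with one ring carbon between the two. The other molecule is built on a four-membered carbon ring. C6 is one of its ring atoms, with Cl8 and one hydrogen on it. Its two remaining bonds go to ring carbons, so C6 is a secondary carbon.

Written out, the reaction is `Cc1ccc[n:1]c1.C1C[CH:6]([Cl:8])C1>>Cc1ccc[n+:1]([CH:6]2CCC2)c1.[Cl-:8]`. N1-C6 forms and C6-Cl8 breaks. N1 ends with a formal positive charge, and Cl8 ends as a chloride anion.

As drawn, from left to right, this step is a Menshutkin-type alkylation of an azine at nitrogen by an alkyl halide.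

Next comes what a forecaster reasoned from these structures alone. The forecaster reasoned that a secondary carbon would meet the incoming nitrogen with two alkyl substituents. It reasoned that the four-membered ring would resist the opening of the angle at C6. The forecaster judged the nitrogen a modest nucleophile. It thought the meta methyl group would help only marginally. The forecaster judged chloride a fair leaving group. The forecaster concluded that the barrier would stand above that of a simple primary chloride. The forecaster pictured a single transition state with no intermediate. It expected the two bond changes to run simultaneously. The forecaster argued that a weak nucleophile and ionic products should place the transition state late.

I go to the calculation now. I fix the terms before I read anything off. What follows is electronic energy at B3LYP-D3(BJ)/ma-def2-SVP (with p functions on hydrogen) in a conductor-like polarizable continuum model of acetonitrile wherever nothing else is named, with each barrier counted from the complex of the two partners; the geometries were optimised in that medium too. Also, the bond orders are of Wiberg's kind, in the IAO basis.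

Where does the transition state lie? The transition state comes at 39% of the stretch of the path in which the bonds change.

I turn to N1-C6 and C6-Cl8. 39% into the stretch of the path in which the bonds change, the electronic energy at B3LYP-D3(BJ)/ma-def2-SVP (with p functions on hydrogen) in a conductor-like polarizable continuum model of acetonitrile stands at 19.3 kcal/mol above the complex of the two partners; N1-C6 is 2.35 Å long (bond order 0.23), C6-Cl8 is 2.45 Å long (0.40).

As for the position of the saddle, the blind forecast that the transition state would be late does not hold: the two forming and breaking bonds have made 41% of their change in bond order at the transition state, on average: by that measure (under 40% early, over 60% late) it is central; where it lies on the way, in per cent of the stretch, is another measure.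

For the height, the calculation has a barrier in electronic energy above the complex of the two partners at ωB97M-V/def2-TZVP//B3LYP-D3(BJ)/ma-def2-SVP (with p functions on hydrogen) in a conductor-like polarizable continuum model of acetonitrile that comes to 26.2 kcal/mol. Beside that stands a barrier in electronic energy above the complex of the two partners at B3LYP-D3(BJ)/ma-def2-SVP (with p functions on hydrogen) in a conductor-like polarizable continuum model of acetonitrile that comes to 19.3 kcal/mol. The blind forecast of 27.0 kcal/mol for the barrier in electronic energy above the complex of the two partners at B3LYP-D3(BJ)/ma-def2-SVP (with p functions on hydrogen) in a conductor-like polarizable continuum model of acetonitrile came out 7.7 kcal/mol too high.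

In what order do N1-C6 and C6-Cl8 change? The blind forecast that the two bonds would change together along the path does not hold: along the path C6-Cl8 changes before N1-C6. I commit to the two positions. C6-Cl8 reaches half of its change at 34% of the stretch of the path in which the bonds change, and N1-C6 reaches half of its change at 61% of that stretch.

Concerning the shape of the path, the blind forecast that the path would run in one stage holds: the path has a single stage.

I look at N1 and Cl8 once more, each against C6. 100% into the stretch of the path in which the bonds change, the electronic energy at B3LYP-D3(BJ)/ma-def2-SVP (with p functions on hydrogen) in a conductor-like polarizable continuum model of acetonitrile stands at 9.3 kcal/mol below the complex of the two partners; N1-C6 is 1.66 Å long (bond order 0.84), C6-Cl8 is 3.11 Å long (0.02).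

At 100% of that stretch the path is not yet at its end: the energy there lies 15.2 kcal/mol above the minimum at the product end of the path. The calculation finds a -24.5 kcal/mol reaction energy in electronic energy between the minima at the two ends of the path at B3LYP-D3(BJ)/ma-def2-SVP (with p functions on hydrogen) in a conductor-like polarizable continuum model of acetonitrile. For steps much like this one the more reliable ωB97M-V/def2-TZVP puts the reaction energy about 7 kcal/mol higher than B3LYP-D3(BJ)/ma-def2-SVP does, which would make it about -18 kcal/mol for this step.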